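`[Cl:2][c:9]1[c:5](-[c:10]2[c:6](n(c([n:7]2)-c2ccc(cc2)O)-c2ccc(cc2)O)-[c:1]2cccc[cH:3]2)[cH:8]cc(O)c1`

Start with what moves: the benzene ring on C10, which carries a chlorine and a hydroxyl group and spins on the bond C5-C10.

`[Cl:2][c:9]1[c:5](-[c:10]2[c:6](n(c([n:7]2)-c2ccc(cc2)O)-c2ccc(cc2)O)-[c:1]2cccc[cH:3]2)[cH:8]cc(O)c1`

The rest of the drawing is the frame you hold still: an imidazole core, five-membered, with a phenyl on C6, a hydroxyphenyl on the ring nitrogen and another hydroxyphenyl on the carbon between both nitrogens. The step is the passage of two linked aromatic rings through one plane. What flanks that axis? Of the four atoms beside the axis, C9 bears a chlorine, C8 bears a hydrogen, C6 bears an aryl ring and N7 is bare. Behind energies and geometries stands OrbMol v2 (a neural network potential).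

A forecaster studied this drawing and reasoned it through. The forecaster judged that the chlorine on C9 pushed the ring out of the plane of the core, that the phenyl on C6 crowded it from the other side, and that conjugation favoured flatness but was too weak to win. The chlorine, the forecaster thought, lay nearer the N7 side at the start. The path seemed to run through the better of the two flat forms, with the chlorine facing N7, which has no substituent, and the wide exterior angles of the five-membered ring giving extra room, at a cost that was mainly electrostatic repulsion with the lone pair plus some crowding. On the other side, the forecaster pictured the hydrogen on C8 pressed against the face and ipso carbon of the phenyl on C6, which relieved the strain by turning almost perpendicular to the core and splaying outward. The hydroxyl group seemed too remote to matter, and the aryl on the ring nitrogen seemed to feel the motion only through that phenyl. Regained conjugation, the forecaster concluded, offset part of the penalty and left a moderate barrier, far below that of the opposite flat form, where chlorine would meet the phenyl.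

Now keep that forecast beside you and turn to the calculation. Which way does the ring go? Going through the plane brings C9 past N7 and C8 past C6. At the start the angle between the two ring planes is about 60°, at the transition state 3°, at the end about 75°. On the twist at the start the forecaster named 55°, which is about 5° too narrow. What does the saddle point look like? The torsion angle C9-C5-C10-C6 measures 176° at the saddle point. Where C9 passes N7, Cl2···N7 closes to 2.91 Å at the saddle. At the saddle point, where C8 meets C6, H8···C1 is down to 2.34 Å. C5-C10 is 1.48 Å in the transition state, against 1.47 Å at the start and 1.48 Å at the end. A turn about C6-C1 comes with the motion.

And what does the passage cost you? Counting starts at the starting form, in gas-phase electronic energy, except where stated. The computation gives a 6.0 kcal/mol barrier in electronic energy. One initial conformer stands behind the barrier. On the barrier in electronic energy the forecaster said 5.5 kcal/mol, which is 0.5 kcal/mol too low. The same path carries 6.8 kcal/mol as the free energy of activation at 298 K (Grimme's treatment of low modes). The second minimum sits 1.4 kcal/mol above the first in electronic energy. The potential was fitted to ωB97M-V/def2-TZVPD. In free energy at 298 K, the end minus the start is 1.0 kcal/mol. The profile also holds a barrier of 4.6 kcal/mol in electronic energy for the way back. Only this passage was computed, not the one that brings C9 past C6.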